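`n1ncn2c1[n:6]nc1CCCc3ccccc3-c12.[CH2:7]([Br:5])c1ccc(F)cc1`

The bond I have to make is N6-C7 and the bond I have to break is C7-Br5, in `n1ncn2c1[n:6]nc1CCCc3ccccc3-c12.[CH2:7]([Br:5])c1ccc(F)cc1>>n12cnnc2[n+:6](nc2c1-c1ccccc1CCC2)[CH2:7]c1ccc(F)cc1.[Br-:5]`. The step is a substitution of halide by a pyridine-type ring nitrogen. In the substrate, N6 is a ring nitrogen bonded to a second ring nitrogen and to a ring carbon. In the fluorobenzyl bromide, C7 is the methylene carbon between the benzene ring and Br5. The reactants are two neutral molecules. The products are a cation, with the formal positive charge on N6, and bromide.

As a synthetic chemist I want one number for this step, but one saddle point can be quoted in several ways. How high does the barrier lie? What happens to it with a change in the kind of energy? And from where is it counted?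

The energies here use the setting: gas-phase electronic energy, with barriers counted from the separate molecules, if nothing else is said. The neural network potential OrbMol v2 supplied the energies and structures. On that footing, the calculation gives this step a barrier of 28.3 kcal/mol, in electronic energy, above the separate molecules. The barrier rests on one initial conformer.

Next comes free energy, and with it the treatment of low modes. Grimme's treatment gives each vibration an entropy between that of a harmonic oscillator and that of a free rotor, closer to the rotor the softer the vibration, while zero-point energy and enthalpy stay harmonic. For this step, on the scale of free energy (298 K and 1 atm, low modes treated after Grimme), the barrier counted from the separated molecules stands 14.5 kcal/mol above its value in electronic energy. The free-energy figure is a barrier of 42.8 kcal/mol, in free energy, above the separated molecules.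

Now the count itself. Two partners can be taken as separate molecules, or as the pair that they form when they lie in contact. How far apart do those two references lie? Here, the electronic barrier is 12.2 kcal/mol higher from the two partners' complex than from the separate molecules. The saddle point then stands at a barrier of 40.5 kcal/mol, in electronic energy, above the two partners' complex. Its free-energy counterpart is a barrier of 40.9 kcal/mol, in free energy, above the partners' complex. The potential aims to copy ωB97M-V in def2-TZVPD.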